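Reading off `COC(OC)[C:1]([N-:3][N+:5]#[C:6]C)=[O:4]>>COC(OC)[c:1]1[n:3][n:5][c:6](C)[o:4]1`: C6-O4 has to be made, no bond has to break outright, and N3-C1, C6-N5 and C1-O4 change order. As drawn, from left to right, this step is a ring closure of an N-acyl nitrile imine to a 1,3,4-oxadiazole.

The reactant is one open chain with no ring anywhere in it. Start at the carbonyl group: C1 carries a double bond to O4, a single bond to N3, and a dimethoxymethyl group, which is a carbon with one hydrogen and two methoxy groups on it. N3 bears the formal negative charge and has two neighbours, C1 and N5. N5 bears the formal positive charge and is triple-bonded to C6. C6 has one substituent, a methyl group. The chain of labelled atoms runs O4, C1, N3, N5, C6, with O4 at one end and C6 at the other. The two formal charges are opposite, and the molecule as a whole is neutral. The dimethoxymethyl carbon and the methyl carbon stand outside that chain and carry no labels, and no hydrogen moves anywhere in the step.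

C6-O4 joins the two ends of the chain and closes the ring. Written with alternating bonds, the ring has N3-C1 risen to a double bond, C1-O4 dropped to a single bond, and C6-N5 as a double bond where the reactant has a triple bond. The product is a neutral five-membered ring of two carbons, two nitrogens and one oxygen, with no formal charges; O4 now bridges C1 and C6, which still bear the dimethoxymethyl and methyl groups.

Geometries from B3LYP-D3(BJ)/def2-SVP; on them electronic energies in the gas phase, barriers from the reactant at its lowest located minimum. 6.2 kcal/mol at B3LYP-D3(BJ)/def2-SVP, 5.6 kcal/mol at B3LYP-D3(BJ)/def2-TZVP: this step's barrier moves by -0.6 kcal/mol between the two. Eight of ten of the 97 steps of its class computed alike show a move between -0.9 kcal/mol and -0.1 kcal/mol, with a median of -0.2 kcal/mol: this step lies inside that span. A small median move, -0.2 kcal/mol: what counts on a next step of this class computed alike is the allowance, 0.7 kcal/mol around the barrier at B3LYP-D3(BJ)/def2-SVP with the median added: it held in eight of ten or more of these steps. This step's own sum, 6.0 kcal/mol, misses its barrier at B3LYP-D3(BJ)/def2-TZVP by 0.4 kcal/mol: within the allowance; without the median added the miss is 0.6 kcal/mol; this step is itself among the 97 steps counted.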